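In `C[C:7]#[N+:6][CH2-:9].CC(C)/[CH:2]=[CH:3]\C>>CC(C)[C@@H:2]1[CH2:9][N:6]=[C:7](C)[C@@H:3]1C`, C7 carries a methyl group and is triple-bonded to N6, which holds the formal positive charge. N6 also carries C9, a methylene end with the formal negative charge. In the other partner, the double bond C3-C2 has a methyl group on C3 and an isopropyl group on C2, and each of these two carbons keeps one hydrogen. Two bonds form as drawn, C7-C3 and C9-C2, and C3-C2 drops to a single bond. The product is a five-membered ring of four carbons and one nitrogen, with a carbon-nitrogen double bond inside the ring.

As drawn, from left to right, this step is a 1,3-dipolar cycloaddition of a nitrile ylide to an alkene.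

One saddle point connects these structures, and several questions remain open. How high is the barrier that leads to it? How far does the figure move with the kind of energy quoted? And how far does it move when the same geometries are evaluated at another level?

Unless the sentence names something else, read every energy as electronic energy at ωB97M-V/def2-TZVP on geometries from B3LYP-D3(BJ)/def2-SVP in the gas phase and every barrier as measured from the separated molecules. On that footing, the step has a 9.6 kcal/mol barrier at ωB97M-V/def2-TZVP//B3LYP-D3(BJ)/def2-SVP in the gas phase, in electronic energy, above the separated molecules.

The bare electronic energy is where the sequence of energy kinds starts. Zero-point energy is the next term, and the calculation finds a 10.7 kcal/mol barrier at ωB97M-V/def2-TZVP//B3LYP-D3(BJ)/def2-SVP in the gas phase, in electronic energy with zero-point energy, above the separated molecules. Enthalpy comes next, with a 10.2 kcal/mol barrier at ωB97M-V/def2-TZVP//B3LYP-D3(BJ)/def2-SVP in the gas phase, in enthalpy, above the separated molecules.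

The free energy of activation is the free energy of the saddle point minus that of the separated molecules, the quantity that transition-state theory ties to a rate constant. For this step, the free energy enters with a 23.3 kcal/mol barrier at ωB97M-V/def2-TZVP//B3LYP-D3(BJ)/def2-SVP in the gas phase, in free energy (harmonic, 1 atm), above the separated molecules. Another treatment of the low modes leads to a 23.7 kcal/mol barrier at ωB97M-V/def2-TZVP//B3LYP-D3(BJ)/def2-SVP in the gas phase, in free energy (low modes after Grimme, 1 atm), above the separated molecules. A change of standard state gives a 21.4 kcal/mol barrier at ωB97M-V/def2-TZVP//B3LYP-D3(BJ)/def2-SVP in the gas phase, in free energy (harmonic, 1 M), above the separated molecules. Both choices applied at once leave a 21.8 kcal/mol barrier at ωB97M-V/def2-TZVP//B3LYP-D3(BJ)/def2-SVP in the gas phase, in free energy (low modes after Grimme, 1 M), above the separated molecules.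

The geometries can also stay fixed while the method of evaluation varies. One set of structures, the saddle point and the minima on both sides as optimised at B3LYP-D3(BJ)/def2-SVP, gives a barrier in electronic energy above the separated molecules in the gas phase of 6.8 kcal/mol at B3LYP-D3(BJ)/def2-SVP, 14.0 kcal/mol at B3LYP/6-31G(d), 9.6 kcal/mol at M06-2X/def2-TZVP, 6.0 kcal/mol at PBE0-D3(BJ)/def2-SVP and 9.6 kcal/mol at ωB97M-V/def2-TZVP. Each of these values can be set against the level of the geometries themselves. Taken one at a time, in electronic energy in the gas phase, the change from B3LYP-D3(BJ)/def2-SVP to B3LYP/6-31G(d)//B3LYP-D3(BJ)/def2-SVP raises the barrier, counted from the separated molecules, by 7.2 kcal/mol. Likewise, in electronic energy in the gas phase, the change from B3LYP-D3(BJ)/def2-SVP to M06-2X/def2-TZVP//B3LYP-D3(BJ)/def2-SVP raises the barrier, counted from the separated molecules, by 2.8 kcal/mol. For the remaining comparison, in electronic energy in the gas phase, the change from B3LYP-D3(BJ)/def2-SVP to PBE0-D3(BJ)/def2-SVP//B3LYP-D3(BJ)/def2-SVP moves the barrier, counted from the separated molecules, by 0.8 kcal/mol: the two values count as about the same.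

Where does the step lead?

The path has a reaction energy of -65.5 kcal/mol at B3LYP-D3(BJ)/def2-SVP in the gas phase, in electronic energy, between the minima at the two ends of the path.

The step has a reaction energy of -74.1 kcal/mol at ωB97M-V/def2-TZVP//B3LYP-D3(BJ)/def2-SVP in the gas phase, in electronic energy, between the minima at the two ends of the path.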